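`COc1cccc(C[S@H+:7][SiH2-:8])c1`

The bonds to be made and broken are Si8-H7 and S7-H7, and the drawn step contains both: `COc1cccc(C[S@H+:7][SiH2-:8])c1>>COc1cccc(C[S:7][SiH3:8])c1`. As drawn, from left to right, this step is a shift of a hydrogen from sulfur to silicon in the Lewis adduct of a silylene with a single thiol molecule, the second half of the insertion into the S-H bond, computed in the gas phase. Si8-H7 is the new bond on the product side, and S7-H7 is gone from it. On the left stands a single molecule, a benzene ring that carries a methoxy group and, meta to it, a methylene carbon attached to the sulfur S7. As drawn, S7 has three bonds, one of them to H7, and carries a formal positive charge. The labelled drawing also gives S7 a defined configuration. The neighbouring silicon, Si8, carries a formal negative charge and two hydrogens that have no label. The two formal charges stand on adjacent atoms, and the molecule is neutral overall. On the right also stands a single molecule, an isomer of the one on the left and a neutral sulfide. Its sulfur, S7, has two bonds, carries no formal charge and is drawn with no stereocentre. The formal charge on Si8 is gone as well, and the silicon end of the product is a silyl group. Si8 there bears three hydrogens, the former H7 among them. For both reaction energies the reactant side's energy is taken off the product side's: a difference between the reactant and the product, each at its lowest located minimum; in this class one molecule becomes another; a single level serves throughout, B3LYP-D3(BJ)/def2-SVP in the gas phase, for geometries and harmonic frequencies too. A correction of +0.8 kcal/mol leads from this step's reaction energy of -44.1 kcal/mol in electronic energy to -43.3 kcal/mol with zero-point energy. Every vibration keeps some energy even at absolute zero, its zero-point energy, and the correction is the change of that energy; the number of molecules stays the same, so no free motion is traded for vibration: the correction comes from vibrations that have grown stiffer or softer. Over all 17,607 computed steps in which one molecule becomes another, whatever their class, none larger than 26 non-hydrogen atoms, the corrections have 0.0 kcal/mol as their median, and four in five of them lie from -0.9 kcal/mol to +1.9 kcal/mol; a step of an unknown class can go by the rule by the count of molecules: its electronic reaction energy alone, with a margin of 1.9 kcal/mol. Counting this class alone, 141 steps give a median correction of +0.8 kcal/mol, four in five between +0.7 kcal/mol and +1.0 kcal/mol; this step lies inside that range. Knowing the class sharpens the estimate: add 0.8 kcal/mol to the electronic reaction energy of a further step to reach the one with zero-point energy, margin 0.2 kcal/mol, and at least four in five of the counted corrections lie that near the median; neither margin says how accurate a reaction energy is at this level: each measures the spread of the correction. Here the rule by the count of molecules leaves -44.1 kcal/mol as it stands, and the calculation gives -43.3 kcal/mol: a gap of 0.8 kcal/mol, inside that rule's margin of 1.9 kcal/mol. The class's rule on this step: -44.1 kcal/mol plus 0.8 kcal/mol gives -43.3 kcal/mol, which is the computed value to the tenth; the nearer estimate is the class's.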